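On seeing `N[O:1][CH2:3][N:5](O)[CH3:7]`, the forecaster pictured a methyl group handed from nitrogen to oxygen inside a small ring of reacting atoms. The drawn structures set the frame. In the reactant the methyl carbon C7 is bonded to N5, N5 also carries a hydroxyl group and is bonded to the methylene carbon C3, and C3 is bonded to O1, which carries an amino group. The products are `O[N:5]=[CH2:3]` and `N[O:1][CH3:7]`. Between the two sides C7-O1 forms, C7-N5 breaks and C3-O1 breaks, while C3-N5, drawn single in the reactant, rises to a double bond in the product. The reacting atoms C7, N5, C3 and O1 make up a ring of four atoms at the transition state.

The forecaster reasoned that moving a saturated carbon within so small a ring should be costly. It thought that orbital overlap at the migrating carbon would be poor, and that the methyl group would have to invert as in a displacement at carbon squeezed into the ring. In the forecaster's view the lone pair on nitrogen could push into the developing double bond, and the departing oxygen fragment should be a fair leaving group. The forecaster judged that this help would not remove the basic cost, and it expected a barrier typical of such shifts. The forecaster argued that the balance of bonds made and lost should leave the step somewhat favourable in energy, so that the transition state would be central. The forecaster pictured the breaking bond from the methylene carbon to oxygen as stretched beyond its normal length. It expected the forming bond from the methyl carbon to oxygen to be somewhat longer still, as in a roughly symmetric methyl transfer.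

The geometry comes first. At the saddle point the calculation gives lengths of 2.01 Å for C7-O1 and 2.34 Å for C7-N5 and 1.59 Å for C3-O1 at the transition state. For the electronic description, by bond order is meant the Wiberg bond order in the IAO basis, by charge the IAO charge, at B3LYP-D3(BJ)/def2-SVP on the data set's geometries. The calculation gives C7-O1 with a bond order of 0.40 at the transition state, C7-N5 with a bond order of 0.42 and C3-O1 with a bond order of 0.68. The fourth bond of the ring appears as C3-N5 with a bond order of 1.28. On how much of its change each bond has made: C7-O1 has made 41% of its change in bond order, C7-N5 has made 59% of its change in bond order, and C3-O1 has made 29% of its change in bond order. On the two breaking bonds: C7-N5 is further along than C3-O1 at the transition state. Over the ring as a whole, the three forming and breaking bonds have made 43% of their change in bond order on average at the transition state, and the calculation gives a synchronicity of 0.82 at the transition state. The charges it gives on the methyl carbon and its two partners are a charge of -0.27 e on C7 at the transition state, a charge of -0.25 e on N5 and a charge of -0.28 e on O1.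

The energies need a convention: barriers are counted from the reactant as the data set optimised it on its own; unless something else is named they are given in electronic energy, in the gas phase, at B3LYP-D3/TZVP. The saddle point and the energies, at B3LYP-D3/TZVP, come from the RGD1 data set, which assigned the saddle point to this reaction with a trained classifier and reports no path followed from it at a DFT level; ours, on the data set's geometries, are the bond orders and charges, at B3LYP-D3(BJ)/def2-SVP. For the forward step the calculation gives a barrier of 79.3 kcal/mol in electronic energy at B3LYP-D3/TZVP in the gas phase (above the reactant as the data set optimised it on its own). Between the two sides it gives a reaction energy in electronic energy at B3LYP-D3/TZVP in the gas phase (between the molecules of the two sides, each as the data set optimised it on its own) that comes to 14.6 kcal/mol. The calculation thus puts the step uphill at this level, so the forecaster's guess of a somewhat favourable reaction energy does not hold. For the back reaction it gives a 64.7 kcal/mol reverse barrier in electronic energy at B3LYP-D3/TZVP in the gas phase (above the separate products, each as the data set optimised it on its own).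

The verdicts can now be taken item by item. On the barrier: the blind forecast of 45.0 kcal/mol for the barrier in electronic energy at B3LYP-D3/TZVP in the gas phase (above the reactant as the data set optimised it on its own) was 34.3 kcal/mol too low. On the position of the saddle point: the blind forecast that the transition state would be central holds: the saddle point is central. On the forming bond: the blind forecast of 2.10 Å for C7-O1 at the transition state was 0.09 Å too long, which counts as a hit. On the breaking bond at the methylene carbon: the forecast of 1.95 Å for C3-O1 was 0.36 Å too long.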